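Question: how does the addition of `C[Si](C)(C)N=[N+]=[N-]` to `C=CN(C)C` run along its path, where does the transition state lie, and how high is the barrier?

Start at the reactant end, where every bond is still as drawn. The labelled reaction is `C[Si](C)(C)[N:3]=[N+:1]=[N-:9].CN(C)[CH:8]=[CH2:2]>>CN(C)[C@H:8]1[N:9]=[N:1][N:3]([Si](C)(C)C)[CH2:2]1`. In the azide `C[Si](C)(C)[N:3]=[N+:1]=[N-:9]` three nitrogen atoms stand in a chain. N3 carries the trimethylsilyl group, N1 is the middle atom with the formal positive charge, and N9 is the chain end with the formal negative charge. In the alkene `CN(C)[CH:8]=[CH2:2]` the carbon C8 carries the dimethylamino group, and C2 is the methylene end of the double bond. The product `CN(C)[C@H:8]1[N:9]=[N:1][N:3]([Si](C)(C)C)[CH2:2]1` is a ring of five atoms. Reading around it, C8 is joined to N9, N9 to N1, N1 to N3, N3 to C2, and C2 back to C8.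

Comparing the two sides gives the list of changes. N3-C2 forms and N9-C8 forms, and these two new bonds close the ring. C2-C8 drops to a single bond, and N3-N1 drops to a single bond as well. The silyl group stays on N3 and the amino group stays on C8 throughout. The reacting atoms at the transition state make up a ring of five atoms.

Three things are open. Do the bonds change in one go, or in separate stages? Where on the path does the transition state come? How high is the barrier?

Two conventions are needed for the answer. For the bonds, by bond order is meant the Wiberg bond order in the IAO basis, by charge the IAO charge. For the energies, what follows is electronic energy at B3LYP-D3(BJ)/def2-SVP in the gas phase wherever nothing else is named, with each barrier counted from the complex of the two partners.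

On the shape of the path, along the path the bonds change in one stage.

Now look at a point on the climb and read there the two gaps that have to close, from N3 to C2 and from N9 to C8. In the calculation, 24% into the stretch of the path in which the bonds change, the electronic energy at B3LYP-D3(BJ)/def2-SVP in the gas phase stands at 23.2 kcal/mol above the complex of the two partners; N3-C2 is 2.24 Å long (bond order 0.19), N9-C8 is 2.39 Å long (0.16).

Next comes the top of the profile. On its place, the transition state comes at 44% of the stretch of the path in which the bonds change, and judged by how far the bond changes have come, the transition state is early. The climb to it comes out as a barrier in electronic energy above the complex of the two partners at B3LYP-D3(BJ)/def2-SVP in the gas phase that comes to 27.0 kcal/mol. A single-point energy on the same geometries yields a barrier in electronic energy above the complex of the two partners at ωB97M-V/def2-TZVP//B3LYP-D3(BJ)/def2-SVP in the gas phase that comes to 31.0 kcal/mol.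

How far along does each new bond reach the middle of its change? For the bond at the silylated nitrogen, N3-C2 is half changed at 48% of the stretch of the path in which the bonds change; for the bond at the amino-bearing carbon, N9-C8 is half changed at 55% of that stretch.

What remains is the product end of the stretch, where the same two contacts and the energy are to be read once again. There, 97% into the stretch of the path in which the bonds change, the electronic energy at B3LYP-D3(BJ)/def2-SVP in the gas phase stands at 2.7 kcal/mol below the complex of the two partners; N3-C2 is 1.51 Å long (bond order 0.95), N9-C8 is 1.66 Å long (0.85).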